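`C[CH:1](C)[c:3]1[n:5][o:2][c:6](=O)[o:7]1`

Notes on the pair. Both reactants carry the same five-membered ring, with a carbonyl oxygen on it. Going round, the ring atoms are C3, N5, O2, C6 and O7. The isopropyl member is `C[CH:1](C)[c:3]1[n:5][o:2][c:6](=O)[o:7]1` and the cyclopropyl member is `O=[c:6]1[o:2][n:5][c:3]([CH:1]2CC2)[o:7]1`. The one change is the group on C3, which is attached through C1. In the isopropyl member C1 carries two methyl groups; in the cyclopropyl member it is a carbon of the small ring. So the change sits right on a reacting atom: C1-N5 forms and C1-C3 breaks. N5-O2 and C6-O7 break as well, and carbon dioxide leaves with C6 and O2 in it. The group ends up on N5, as in `C[CH:1](C)[c:3]1[n:5][o:2][c:6](=O)[o:7]1>>C[CH:1](C)[N:5]=[C:3]=[O:7].O=[C:6]=[O:2]`.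

The forecaster pictured C1 bridging C3 and N5 at the transition state with partial positive character on it. It reasoned that the barrier would be governed by how well the migrating carbon bridges. The forecaster expected the two methyl groups of isopropyl to give some help to that positive carbon. It argued, mistakenly, that the bent ring bonds of cyclopropyl should donate better into the electron-poor bridging centre; those bonds stabilise a positive carbon next to the small ring, but C1 is in that ring, where positive charge is poorly supported. The forecaster expected the cyclopropyl member to have the lower barrier and put a figure on the gap between them.

Convention for everything below: what follows is electronic energy at ωB97M-V/def2-TZVP on geometries from B3LYP-D3(BJ)/def2-SVP in the gas phase wherever nothing else is named, with each barrier counted from the reactant at its lowest located minimum. On the direction of the effect, the blind forecast that the cyclopropyl member would have the lower barrier does not hold: the barrier in electronic energy above the reactant at its lowest located minimum at ωB97M-V/def2-TZVP//B3LYP-D3(BJ)/def2-SVP in the gas phase for the isopropyl member, 41.2 kcal/mol, is lower than that for the cyclopropyl member, 45.1 kcal/mol. The blind forecast of 2.0 kcal/mol for the gap by which the cyclopropyl member would lie below the other, both barriers taken in electronic energy above the reactant at its lowest located minimum at ωB97M-V/def2-TZVP//B3LYP-D3(BJ)/def2-SVP in the gas phase, came out 5.9 kcal/mol too large. For later reference, the barrier in electronic energy above the reactant at its lowest located minimum at ωB97M-V/def2-TZVP//B3LYP-D3(BJ)/def2-SVP in the gas phase of the isopropyl member lies 3.9 kcal/mol below that of the cyclopropyl member.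

Now the transition states. The bond orders are of Wiberg's kind, in the IAO basis, at B3LYP-D3(BJ)/def2-SVP. The varied group hangs on C1. The bonds to ask about next are C1-C3 and C1-N5. For this pair of bonds, C1-C3 and C1-N5 are about equally far along at the transition state of the cyclopropyl member. Setting the members side by side, the two members are about the same in the mean share of their change in bond order that the four forming and breaking bonds have made, the share of its change in bond order that C1-N5 has made, the share of its change in bond order that C1-C3 has made, the share of its change in bond order that N5-O2 has made, the share of its change in bond order that C6-O7 has made and the synchronicity, all at the transition state.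

Then the ring bonds, one member at a time, starting with N5-O2 in the isopropyl member: at the transition state of the isopropyl member, C1-N5 is less advanced than N5-O2, and N5-O2 is further along than C1-C3 at the transition state of the isopropyl member. Its C6-O7 bond comes next: at the transition state of the isopropyl member, C1-N5 is less advanced than C6-O7, and at the transition state of the isopropyl member, C6-O7 is further along than C1-C3. Turning to the cyclopropyl member and N5-O2, at the transition state of the cyclopropyl member, N5-O2 is further along than C1-N5, and at the transition state of the cyclopropyl member, C1-C3 is less advanced than N5-O2. For C6-O7 there, at the transition state of the cyclopropyl member, C6-O7 is further along than C1-N5, and C6-O7 is further along than C1-C3 at the transition state of the cyclopropyl member.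

As for the place on the path, the transition state is central in both members. At the far end of the step, the reaction energy in electronic energy between the separate, relaxed molecules of the two sides at ωB97M-V/def2-TZVP//B3LYP-D3(BJ)/def2-SVP in the gas phase for the isopropyl member, -37.3 kcal/mol, is lower than that for the cyclopropyl member, -33.9 kcal/mol. One last pair of figures to set beside the first: the barrier in electronic energy above the reactant at its lowest located minimum at B3LYP-D3(BJ)/def2-SVP in the gas phase for the cyclopropyl member, 42.0 kcal/mol, is higher than that for the isopropyl member, 37.2 kcal/mol.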